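Let us start with what we can read off the board: `CO[c:5]1o[cH:8][cH:6][cH:3]1.FC(F)[CH:9]=[O:2]>>CO[C@:5]12O[C@H:8]([CH:6]=[CH:3]1)[O:2][C@H:9]2C(F)F`. C5 carries the methoxy group and the ring oxygen, and C8 is the other ring carbon on that oxygen. C9 and O2 are the carbonyl of the aldehyde. We see two bonds form, C5-C9 and C8-O2. C9-O2 drops to a single bond, and C3-C6 rises to a double bond. The reacting atoms form a ring of six atoms at the transition state, exo in both of our cases.

Now the one change. The aldehyde above is `[O:2]=[CH:9]C(F)F`, with the difluoromethyl group on C9, and the second aldehyde is `[O:2]=[CH:9]C1OCCO1`, with the 1,3-dioxolan-2-yl group on C9. We note that the changed group sits directly on an atom that forms a new bond.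

The forecaster reasoned that the aldehyde would control the barrier. It reasoned that a more electron-poor C9 would give a lower barrier. It expected the two fluorines to pull harder than the two oxygens of the other group. The forecaster expected the difluoromethyl group to be the smaller of the two as well. Both effects should favour the difluoromethyl member with a lower barrier. The forecaster also guessed a size for that gap.

Unless the sentence names something else, read every energy as electronic energy at ωB97M-V/def2-TZVP on geometries from B3LYP-D3(BJ)/def2-SVP in the gas phase and every barrier as measured from the separated molecules. Now the two barriers. The blind forecast that the difluoromethyl member would have the lower barrier holds: the barrier in electronic energy above the separated molecules at ωB97M-V/def2-TZVP//B3LYP-D3(BJ)/def2-SVP in the gas phase for the difluoromethyl member, 20.1 kcal/mol, is lower than that for the 1,3-dioxolan-2-yl member, 21.6 kcal/mol. As for the size of the gap, the blind forecast of 2.5 kcal/mol for the gap by which the difluoromethyl member would lie below the other, both barriers taken in electronic energy above the separated molecules at ωB97M-V/def2-TZVP//B3LYP-D3(BJ)/def2-SVP in the gas phase, came out 1.0 kcal/mol too large, which counts as a hit. From one member to the other, the barrier in electronic energy above the separated molecules at ωB97M-V/def2-TZVP//B3LYP-D3(BJ)/def2-SVP in the gas phase of the 1,3-dioxolan-2-yl member lies 1.5 kcal/mol above that of the difluoromethyl member.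

Next we look at each transition state in turn. Bond orders are Wiberg bond orders in the IAO basis and charges are IAO charges, at B3LYP-D3(BJ)/def2-SVP. The changed group stands on C9. The bond to ask about is C5-C9, and then C8-O2. The two members are about the same in the share of its change in bond order that C5-C9 has made, the share of its change in bond order that C8-O2 has made, the charge on C5, the charge on C8 and the charge on C9, all at the transition state. Within one member, at the transition state of the 1,3-dioxolan-2-yl member, C5-C9 is further along than C8-O2. Along the path, the transition state is central in both members.

And where does the step end? The reaction energy in electronic energy between the separate, relaxed molecules of the two sides at ωB97M-V/def2-TZVP//B3LYP-D3(BJ)/def2-SVP in the gas phase for the difluoromethyl member, -6.7 kcal/mol, is lower than that for the 1,3-dioxolan-2-yl member, -4.8 kcal/mol.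

That leaves O2, the oxygen that closes the new bond to C8. The charge on O2 at the transition state of the 1,3-dioxolan-2-yl member, -0.50 e, is more negative than that at the transition state of the difluoromethyl member, -0.46 e. Does the barrier go along with the charge on O2 at the transition state?

In this pair the lower barrier in electronic energy above the separated molecules at ωB97M-V/def2-TZVP//B3LYP-D3(BJ)/def2-SVP in the gas phase goes with the less negative charge on O2 at the transition state.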